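`C/[N:5]=[CH:3]/[C:9](Oc1ccccc1)=[C:6](C)[CH3:2]>>C[NH:5]/[CH:3]=[C:9](/Oc1ccccc1)[C:6](C)=[CH2:2]`

`C/[N:5]=[CH:3]/[C:9](C1CCC1)=[C:6](C)[CH3:2]>>C[NH:5]/[CH:3]=[C:9](/C1CCC1)[C:6](C)=[CH2:2]`

One class holds both reactions shown: taken from left to right as drawn, either one is a [1,5] sigmatropic shift of hydrogen from a methyl group, cis to the imine carbon and facing the lone pair of nitrogen, to the nitrogen of a 1-azadiene, giving a dienamine.

The phenoxy member and the cyclobutyl member share one reacting chain, with the atoms C2, C6, C9, C3 and N5 in a row. On the left-hand side of each stands an azadiene: N5 carries a methyl group and is double-bonded to C3, C3 is singly bonded to C9, and C9 is double-bonded to C6. C6 carries two methyl groups, and one of them is C2, which holds H2. On the right-hand side of each stands a dienamine, with the former H2 on N5 and a methylene end at C2. The H2-N5 bond forms and the H2-C2 bond breaks. C2-C6 rises to a double bond and C9-C3 rises to a double bond, while C6-C9 drops to a single bond and C3-N5 drops to a single bond. The one changed group stands on C9 on both sides: a phenoxy group, bound through its oxygen, in the phenoxy member, and a cyclobutyl group, bound through a ring carbon, in the cyclobutyl member. C9 is the atom where C6-C9 and C9-C3 meet, and two bonds separate it from N5 and two from C2.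

Either member's reaction energy is a difference between the reactant and the product, each at its lowest located minimum: right-hand side less left-hand side; the same structures, those optimised at B3LYP-D3(BJ)/def2-SVP, are used at both levels; the reaction energies compared are electronic ones, for the gas phase; lower means further towards the negative; at 1.0 kcal/mol or less apart, two reaction energies are too close to call. The phenoxy member has a reaction energy of 4.7 kcal/mol at B3LYP-D3(BJ)/def2-SVP, the cyclobutyl member one of 1.5 kcal/mol; the difference comes to 3.2 kcal/mol, and the lower value belongs to the cyclobutyl member. At B3LYP-D3(BJ)/def2-TZVP the reaction energy of the phenoxy member is 4.6 kcal/mol and that of the cyclobutyl member 1.4 kcal/mol; the two differ by 3.2 kcal/mol, with the cyclobutyl member the lower. On paper, the cyclobutyl member's reaction forwards and the phenoxy member's backwards add up to an exchange, whose energy is the cyclobutyl member's reaction energy less the phenoxy member's. From B3LYP-D3(BJ)/def2-SVP to B3LYP-D3(BJ)/def2-TZVP, -0.1 kcal/mol is the shift of the phenoxy member's reaction energy and -0.1 kcal/mol that of the cyclobutyl member's; the difference is -3.2 kcal/mol both times: unchanged to the tenth. From 46 reactions of this class 57 pairs were formed and counted: one reaction energy shifts by 0.3 kcal/mol and a pair's difference by 0.2 kcal/mol (median sizes); in eight pairs out of ten the difference changes by 0.8 kcal/mol at most; ranking is possible at B3LYP-D3(BJ)/def2-SVP for 50 pairs: at B3LYP-D3(BJ)/def2-TZVP the ranking comes out the same in 46, opposite in none, too close to call in 4; this pair is part of that count. In the case of one more pair from this class, carry the difference at B3LYP-D3(BJ)/def2-SVP over unchanged; eight times out of ten the difference at B3LYP-D3(BJ)/def2-TZVP lies within 0.8 kcal/mol of that; the ranking is kept in 46 of 50 ranked pairs; the 0.2 kcal/mol of a difference compares with 0.3 kcal/mol for a reaction energy on its own: larger, though not double; the accuracy of either level is not what these counts test. In this pair the difference is the same to the tenth at both settings, within the rule's 0.8 kcal/mol; the cyclobutyl member stays the lower member, at B3LYP-D3(BJ)/def2-SVP and at B3LYP-D3(BJ)/def2-TZVP.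

How often such an estimate holds was counted on some computed cases of the class; for further cases it may hold less often.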